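`CC(=O)[C:5](C)=[N+:2]=[N-:7].C[C:4]#[C:3]c1cccnc1`

How high is the barrier of this step, and which numbers can carry that name? C5 of the diazo compound bears an acetyl group and a methyl group and is bonded to N2, which is bonded to the terminal N7. In the alkyne, C4 bears a methyl group and C3 bears a pyridine ring. The reaction as drawn is `CC(=O)[C:5](C)=[N+:2]=[N-:7].C[C:4]#[C:3]c1cccnc1>>CC(=O)[C@@:5]1(C)[N:2]=[N:7][C:3](c2cccnc2)=[C:4]1C`.

As drawn, from left to right, this step is a 1,3-dipolar cycloaddition of a diazo compound to an alkyne.

The bonds C5-C4 and N7-C3 form and close a ring of five atoms, C5-N2 drops to a single bond, and C3-C4 drops from a triple to a double bond. The forecaster reasoned that both new bonds would form in one transition state. It reasoned that the barrier would reflect the bending of the linear diazo and alkyne fragments. The acetyl group was expected to stabilise the reactant and make C5 less nucleophilic, which should raise the barrier. The methyl groups on C5 and C4 were expected to hinder the approach slightly. The forecaster expected the two new sigma bonds to make the reaction release energy. It reasoned that the lost conjugation of the acetyl group with the dipole would limit that release.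

Here the level is ωB97M-V/def2-TZVP//B3LYP-D3(BJ)/def2-SVP in the gas phase, energies are told in electronic energy and a barrier is measured from the separated molecules, save where something else is named. The calculation gives an 18.0 kcal/mol barrier at ωB97M-V/def2-TZVP//B3LYP-D3(BJ)/def2-SVP in the gas phase, in electronic energy, above the separated molecules. The blind forecast of 24.0 kcal/mol for the barrier in electronic energy above the separated molecules at ωB97M-V/def2-TZVP//B3LYP-D3(BJ)/def2-SVP in the gas phase came out 6.0 kcal/mol too high.

Zero-point energy comes next, with a 19.0 kcal/mol barrier at ωB97M-V/def2-TZVP//B3LYP-D3(BJ)/def2-SVP in the gas phase, in electronic energy with zero-point energy, above the separated molecules. Enthalpy brings an 18.4 kcal/mol barrier at ωB97M-V/def2-TZVP//B3LYP-D3(BJ)/def2-SVP in the gas phase, in enthalpy, above the separated molecules. Free energy then gives a 34.4 kcal/mol barrier at ωB97M-V/def2-TZVP//B3LYP-D3(BJ)/def2-SVP in the gas phase, in free energy (harmonic, 1 atm), above the separated molecules. The treatment of low modes after Grimme gives each vibration an entropy between that of a harmonic oscillator and that of a free rotor, closer to the rotor the softer the vibration, while zero-point energy and enthalpy stay harmonic. With that treatment the saddle point stands at a 34.0 kcal/mol barrier at ωB97M-V/def2-TZVP//B3LYP-D3(BJ)/def2-SVP in the gas phase, in free energy (low modes after Grimme, 1 atm), above the separated molecules. A change of standard state gives a 32.5 kcal/mol barrier at ωB97M-V/def2-TZVP//B3LYP-D3(BJ)/def2-SVP in the gas phase, in free energy (harmonic, 1 M), above the separated molecules. Both changes at once give a 32.1 kcal/mol barrier at ωB97M-V/def2-TZVP//B3LYP-D3(BJ)/def2-SVP in the gas phase, in free energy (low modes after Grimme, 1 M), above the separated molecules.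

The count can also start from the complex that the two molecules form. From there the calculation has a 25.7 kcal/mol barrier at ωB97M-V/def2-TZVP//B3LYP-D3(BJ)/def2-SVP in the gas phase, in electronic energy, above the complex of the two partners. The same starting point carries a 28.0 kcal/mol barrier at ωB97M-V/def2-TZVP//B3LYP-D3(BJ)/def2-SVP in the gas phase, in free energy (low modes after Grimme, 1 M), above the complex of the two partners. Counted from the complex of the two partners the barrier in electronic energy at B3LYP-D3(BJ)/def2-SVP in the gas phase is 9.9 kcal/mol higher than counted from the separated molecules. The depth of the complex is no sharp number here: in a double-zeta basis close partners borrow each other's basis functions, and that lowers both the complex and the transition state by a few kcal/mol against the separated molecules.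

The step leads to the ring `CC(=O)[C@@]1(C)N=NC(c2cccnc2)=C1C`. The smaller basis has a reaction energy of -35.7 kcal/mol at B3LYP-D3(BJ)/def2-SVP in the gas phase, in electronic energy, between the minima at the two ends of the path. The path shows a reaction energy of -41.9 kcal/mol at ωB97M-V/def2-TZVP//B3LYP-D3(BJ)/def2-SVP in the gas phase, in electronic energy, between the minima at the two ends of the path. The step also has a reaction energy of -49.7 kcal/mol at ωB97M-V/def2-TZVP//B3LYP-D3(BJ)/def2-SVP in the gas phase, in electronic energy, between the separate, relaxed molecules of the two sides. The blind forecast of -39.0 kcal/mol for the reaction energy in electronic energy between the separate, relaxed molecules of the two sides at ωB97M-V/def2-TZVP//B3LYP-D3(BJ)/def2-SVP in the gas phase came out 10.7 kcal/mol too high.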